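`C[CH:7](C)[O:4][CH:2](NN)[OH:9]`

Four reacting atoms, C2, O4, C7 and O9, make up the ring in which the bonds change at the saddle point of this step, and the reaction as drawn is `C[CH:7](C)[O:4][CH:2](NN)[OH:9]>>C[CH:7](C)[OH:9].NN[CH:2]=[O:4]`. A carbon-oxygen bond forms, two carbon-oxygen bonds break and a carbon-oxygen single bond becomes a double bond: this step and the other members of its class, steps that start from one molecule, taken from two public data sets and computed anew, share this pattern of bonds. The sorting looks at the changing bonds and at which of them share an atom, at nothing beyond in the molecule; the members hold up to 10 non-hydrogen atoms.

What is the starting molecule? It is `C[CH:7](C)[O:4][CH:2](NN)[OH:9]`, a single open chain with one carbon, C2, at its centre. C2 bears one hydrogen and three heteroatoms: the hydroxyl oxygen O9, the ether oxygen O4 and a nitrogen of a hydrazine chain. That nitrogen bears one hydrogen, and the terminal nitrogen bears two.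

What stands on the other side of O4? O4 bridges C2 and C7. C7 is the central carbon of an isopropyl group, with two methyl groups and one hydrogen.

Which bonds change between the labelled atoms? C7-O4 breaks and O9-C2 breaks. C7-O9 forms, and C2-O4 rises to a double bond.

What comes out of the step? Two separate molecules do. One is isopropyl alcohol, `C[CH:7](C)[OH:9]`, where the hydroxyl oxygen O9 now stands on C7. The other is formohydrazide, `NN[CH:2]=[O:4]`, where C2 now bears O4 as a carbonyl oxygen.

One level throughout, B3LYP-D3(BJ)/def2-SVP, gas phase, geometries and harmonic frequencies included; in this class one molecule passes through the saddle point; each barrier is taken from the minimum at the reactant end of the path. Vibrations keep half a quantum each even at absolute zero: the zero-point energy; its change on the way to the saddle point goes into the barrier. This step's barrier is 63.8 kcal/mol in electronic energy and 60.4 kcal/mol with zero-point energy: a correction of -3.4 kcal/mol. 110 of this class's steps give a median correction of -2.7 kcal/mol; their middle four fifths span -3.4 kcal/mol to -1.6 kcal/mol; the step told here lies at the lower end of that range. To estimate a further step of this class, take 2.7 kcal/mol off its electronic barrier and expect to be within 1.1 kcal/mol, as for at least four in five counted steps. What the median correction gives here, 61.1 kcal/mol, misses the computed 60.4 kcal/mol by 0.7 kcal/mol: inside the margin.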